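`CS[C:7](=O)[O:6]/[CH:3]=[CH:2]\[CH:5]=[N:9]\C`

Both reactants carry the same chain. O6 sits on C3, C3 is double-bonded to C2, C2 is joined to C5, C5 is double-bonded to N9, and N9 bears a methyl group. O6 is also bonded to C7, a carbonyl carbon. The third group on C7 is the one change: methylthio in `C/N=C/C=C\OC(=O)SC`, ethoxy in `CCOC(=O)O/C=C\C=N\C`. The labelled step for the methylthio member is `CS[C:7](=O)[O:6]/[CH:3]=[CH:2]\[CH:5]=[N:9]\C>>CS[C:7](=O)[N:9](C)/[CH:5]=[CH:2]\[CH:3]=[O:6]`. The varied group stands directly on C7, the atom where N9-C7 forms and O6-C7 breaks in the same step. Along the chain, C5-C2 and C3-O6 rise to double bonds while N9-C5 and C2-C3 drop to single bonds.

The forecaster reasoned that the ethoxy oxygen would donate strongly into the carbonyl and leave C7 a weaker electrophile. It reasoned that sulfur would overlap poorly with the carbonyl carbon and donate much less. The forecaster argued that the methylthio group would also withdraw somewhat by induction. It pictured that carbonyl as closer in character to a ketone and expected addition of nitrogen there to be easier. The forecaster expected the breaking O6-C7 bond to behave identically in both members. It concluded that the difference would come almost entirely from the addition at C7. The forecaster expected the methylthio member to have the lower barrier. It also guessed a figure for the gap.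

Barriers are counted from the reactant at its lowest located minimum; unless something else is named they are given in electronic energy, in the gas phase, at ωB97M-V/def2-TZVP//B3LYP-D3(BJ)/def2-SVP. The blind forecast that the methylthio member would have the lower barrier holds: the barrier in electronic energy above the reactant at its lowest located minimum at ωB97M-V/def2-TZVP//B3LYP-D3(BJ)/def2-SVP in the gas phase for the methylthio member, 14.8 kcal/mol, is lower than that for the ethoxy member, 16.3 kcal/mol. On the size of the gap, in the calculation the barrier in electronic energy above the reactant at its lowest located minimum at ωB97M-V/def2-TZVP//B3LYP-D3(BJ)/def2-SVP in the gas phase of the methylthio member lies 1.5 kcal/mol below that of the ethoxy member. The blind forecast of 3.0 kcal/mol for the gap by which the methylthio member would lie below the other, both barriers taken in electronic energy above the reactant at its lowest located minimum at ωB97M-V/def2-TZVP//B3LYP-D3(BJ)/def2-SVP in the gas phase, came out 1.5 kcal/mol too large, which counts as a hit.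

Now the transition states, starting from the two bonds at C7, N9-C7 and then O6-C7. By bond order is meant the Wiberg bond order in the IAO basis, at B3LYP-D3(BJ)/def2-SVP. In the optimised structures, the two members are about the same in the mean share of their change in bond order that the two forming and breaking bonds have made, the share of its change in bond order that N9-C7 has made, the share of its change in bond order that O6-C7 has made and the synchronicity, all at the transition state. On position along the path, the transition state is early in both members.

Next, where the step ends. The products are `CS[C:7](=O)[N:9](C)/[CH:5]=[CH:2]\[CH:3]=[O:6]` and `CCO[C:7](=O)[N:9](C)/[CH:5]=[CH:2]\[CH:3]=[O:6]`, each with an aldehyde group at C3 and the carbonyl group from C7 now on N9. For these two ends, the reaction energy in electronic energy between the separate, relaxed molecules of the two sides at ωB97M-V/def2-TZVP//B3LYP-D3(BJ)/def2-SVP in the gas phase for the ethoxy member, -8.2 kcal/mol, and that for the methylthio member, -9.2 kcal/mol, are about the same.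

One last note for later, from the geometry's own level: the barrier in electronic energy above the reactant at its lowest located minimum at B3LYP-D3(BJ)/def2-SVP in the gas phase for the methylthio member, 12.0 kcal/mol, is lower than that for the ethoxy member, 14.0 kcal/mol.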